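Which bonds change in `CC(C)C(C(C)C)[S@H+:7][SiH2-:3]>>CC(C)C(C(C)C)[S:7][SiH3:3]`, and what stands on each side as drawn?

As drawn, from left to right, this step is a shift of a hydrogen from sulfur to silicon in the Lewis adduct of a silylene with a single thiol molecule, the second half of the insertion into the S-H bond, computed in the gas phase.

The bonds to be made and broken are these: Si3-H7 forms and S7-H7 breaks, in the same step, and H7 is the atom that changes partners. On the left stands one molecule, the adduct, drawn with a formal plus charge on S7 and a formal minus charge on Si3. S7 bears H7 there, and Si3 carries two hydrogens. On the right stands one molecule too, a neutral silyl sulfide with no formal charge on any atom. Si3 carries three hydrogens there, the former H7 being the third, and S7 carries none. The left-hand structure draws S7 as a stereocentre of defined configuration, a feature absent from the right-hand structure. The carbon substituent on S7 is a secondary alkyl group, its central carbon bearing two isopropyl groups.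

The class is one in which one molecule becomes another; a reaction energy here is the product side's energy less the reactant side's, taken between the reactant and the product, each at its lowest located minimum; a single level serves throughout, B3LYP-D3(BJ)/def2-SVP in the gas phase, for geometries and harmonic frequencies too; ideal gases, 1 atm for each species, 298.15 K: so the free energies are defined; the entropy term is the step's change of entropy times minus the temperature, and entropy that is lost gives that term a plus sign. This step's reaction energy: -43.9 kcal/mol in electronic energy, -43.0 kcal/mol in free energy; the correction is +0.9 kcal/mol. The entropy term alone comes to +0.5 kcal/mol: as many molecules leave as entered, and what changes is mostly vibration; the rest of the correction, +0.4 kcal/mol, is zero-point energy and thermal enthalpy. Taking every class together, over 17,607 computed steps in which one molecule becomes another, none larger than 26 non-hydrogen atoms, the corrections centre on a median of +0.1 kcal/mol, with four in five between -1.6 kcal/mol and +3.1 kcal/mol; a step of an unknown class can go by the rule by the count of molecules: its electronic reaction energy alone, with a margin of 3.0 kcal/mol. +1.3 kcal/mol is the median correction of 141 counted steps of this one class; four in five of them lie from +0.5 kcal/mol to +2.2 kcal/mol; this step's own correction lies inside that range. The class's own rule puts the reaction energy in free energy of a further step of the class at its electronic reaction energy plus 1.3 kcal/mol, margin 0.9 kcal/mol (how far that range reaches from its median: at least four in five of the counted steps stay within that margin); it is the correction's spread that the margin measures: how accurate the reaction energy is at this level is another matter; a class whose margin is over half of its median (0.9 kcal/mol on 1.3 kcal/mol) settles the correction's sign in four cases of five and leaves its size between +0.5 kcal/mol and +2.2 kcal/mol: the sign carries over, the amount does not. Here the rule by the count of molecules leaves -43.9 kcal/mol as it stands, and the calculation gives -43.0 kcal/mol: a gap of 0.9 kcal/mol, inside that rule's margin of 3.0 kcal/mol. By the class's rule the estimate is -43.9 kcal/mol plus 1.3 kcal/mol, or -42.6 kcal/mol: a gap of 0.4 kcal/mol to the computed -43.0 kcal/mol, inside that rule's margin of 0.9 kcal/mol; here the class's rule comes nearer.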